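`Br[C:7]#[N+:1][O-:6].CC[C:2](C(F)(F)F)=[O:9]`

Exam question: what does the group on C7 do to the barrier and the transition state of the step `Br[C:7]#[N+:1][O-:6].CC[C:2](C(F)(F)F)=[O:9]>>CC[C@@:2]1(C(F)(F)F)[O:6][N:1]=[C:7](Br)[O:9]1`, when the bromine there is exchanged for hydrogen?

Answer: C7 carries the varied group, bromine in `[O-:6][N+:1]#[C:7]Br` and hydrogen in `[CH:7]#[N+:1][O-:6]`. C7 is joined to N1, and N1 to O6. The partner in both members is the ketone `CC[C:2](=[O:9])C(F)(F)F`, whose carbonyl carbon C2 bears an ethyl group and a trifluoromethyl group and whose carbonyl oxygen is O9. Two bonds form, C7-O9 and O6-C2, and they close a ring of five atoms: C2, O6, N1, C7 and O9. O9-C2 drops to a single bond, and C7 and N1, triple-bonded as drawn in the reactant, are joined by a double bond in the product. The varied group sits directly on an atom that gains a bond, and O6-C2 forms at the other end of the chain C7, N1, O6.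

Four things are open. How high is the barrier with each group? How far has each new bond come at the transition state, C7-O9 on the changed atom and then O6-C2 at the other end? How evenly do the two change? Where does the step end?

For the energies, the level is ωB97M-V/def2-TZVP//B3LYP-D3(BJ)/def2-SVP in the gas phase, the energies are given in electronic energy and a barrier is counted from the separated molecules, unless something else is named. With the exchange of the group on C7, from the hydrogen member to the bromo member the barrier in electronic energy above the separated molecules at ωB97M-V/def2-TZVP//B3LYP-D3(BJ)/def2-SVP in the gas phase goes down by 4.2 kcal/mol, from 12.2 kcal/mol to 8.0 kcal/mol.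

Now to the structures at the saddle point, for which the bond orders are of Wiberg's kind, in the IAO basis, at B3LYP-D3(BJ)/def2-SVP. The transition state is early in both members. Taking C7-O9 and then O6-C2, the calculation finds that the two members are about the same in the mean share of their change in bond order that the two forming bonds have made, the share of its change in bond order that C7-O9 has made and the share of its change in bond order that O6-C2 has made, all at the transition state. Within the hydrogen member, O6-C2 and C7-O9 are about equally far along at the transition state of the hydrogen member.

How evenly the two bonds change is the next point: the synchronicity at the transition state of the hydrogen member, 1.00, is larger than that at the transition state of the bromo member, 0.94.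

The step ends in the rings `CC[C@@]1(C(F)(F)F)ON=C(Br)O1` and `CC[C@@]1(C(F)(F)F)OC=NO1`, and for these the reaction energy in electronic energy between the separate, relaxed molecules of the two sides at ωB97M-V/def2-TZVP//B3LYP-D3(BJ)/def2-SVP in the gas phase for the bromo member, -46.9 kcal/mol, is lower than that for the hydrogen member, -41.5 kcal/mol.

Last, the two barriers once more: the barrier in electronic energy above the separated molecules at B3LYP-D3(BJ)/def2-SVP in the gas phase for the bromo member, 5.8 kcal/mol, is lower than that for the hydrogen member, 10.0 kcal/mol.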